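Read as drawn, the reacting atoms stand on two molecules: `COC[NH2+:3][BH3-:6].C/[CH:4]=[N:8]/C>>COC[NH:3][BH2:6].C[CH2:4][NH:8]C`. The step drawn here, read from left to right, is a transfer of two hydrogens from an amine borane to an imine. In the amine borane `[BH3-:6][NH2+:3]COC`, N3 bears a methoxymethyl group, the hydrogen H3, one other hydrogen and the boron B6, and formal charges of plus on N3 and minus on B6 are drawn. B6 carries H6 and two other hydrogens. In the imine `C/[CH:4]=[N:8]/C`, C4 bears a methyl group and one hydrogen, and N8 bears a methyl group. H3 passes from N3 to N8: H3-N3 breaks and H3-N8 forms. H6 passes from B6 to C4: B6-H6 breaks and H6-C4 forms. C4-N8 drops to a single bond. Both products are drawn neutral: `[BH2:6][NH:3]COC`, with one hydrogen on N3 and two on B6, and the amine `C[CH2:4][NH:8]C`, with an ethyl group and a methyl group on N8. A solvent model enters by single points alone, on the geometries optimised in the gas phase; every barrier here is an electronic energy at B3LYP-D3(BJ)/def2-SVP; barriers are heights above the separated molecules. For this step the calculation gives a barrier of 6.6 kcal/mol in the gas phase and of 14.0 kcal/mol in a conductor-like polarizable continuum model of acetonitrile; that makes a shift of +7.4 kcal/mol. With 117 steps of this class counted, the median of the shifts is +9.4 kcal/mol, and +6.9 kcal/mol to +11.1 kcal/mol is the span of eight in ten; this step belongs to those counted and lies within that span. With a further step of the class in view, to get the barrier in the conductor-like model of acetonitrile, add 9.4 kcal/mol to the one in the gas phase; the margin on that is 2.5 kcal/mol (so far does the span reach from its median); that margin is on the change of medium alone. With this step's own numbers the rule reads 6.6 kcal/mol plus 9.4 kcal/mol, or 16.0 kcal/mol, and the calculation in the conductor-like model of acetonitrile has 14.0 kcal/mol, a distance of 2.0 kcal/mol, inside the margin; with nothing added the gap would be 7.4 kcal/mol. On the same geometries the more reliable ωB97M-V/def2-TZVP gives this step a gas-phase barrier of 14.2 kcal/mol.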